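`FC(F)(F)c1ccc([CH2:5]/[CH:6]=[CH:8]\[CH:7]=[CH:4]/[CH:9]=[CH2:11])cc1>>FC(F)(F)c1ccc(/[CH:5]=[CH:6]/[CH:8]=[CH:7]\[CH:4]=[CH:9]/[CH3:11])cc1`

`NC(=O)[CH2:5]/[CH:6]=[CH:8]\[CH:7]=[CH:4]/[CH:9]=[CH2:11]>>NC(=O)/[CH:5]=[CH:6]/[CH:8]=[CH:7]\[CH:4]=[CH:9]/[CH3:11]`

Taken from left to right as drawn, the one reaction is a [1,7]-sigmatropic hydrogen shift and so is the other.

The two members differ in the group on C5 alone: the 4-(trifluoromethyl)phenyl member carries a 4-(trifluoromethyl)phenyl group there, bonded through a ring carbon, and the carbamoyl member carries a carbamoyl group, bonded through its carbonyl carbon. On the left-hand side of each reaction stands a chain of seven carbon atoms in the sequence C5, C6, C8, C7, C4, C9, C11. Its C5 is a saturated carbon bearing the group and the hydrogen H5, its three double bonds join C6 to C8, C7 to C4 and C9 to C11, and C11 is a terminal methylene carbon. On the right-hand side the same chain ends in a methyl carbon, C11, which now bears the former H5, and C5 is a doubly bonded carbon bearing the group. For both reactions, H5-C11 forms and H5-C5 breaks. In the chain, C5-C6 rises to a double bond, C8-C7 rises to a double bond and C4-C9 rises to a double bond, while C6-C8 drops to a single bond, C7-C4 drops to a single bond and C9-C11 drops to a single bond. The changed group sits on C5 on both sides, directly on an atom whose bonds change. From C11, the group stands at the opposite end of the seven-carbon chain.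

Neither the kind of energy nor the medium changes: each number is an electronic reaction energy in the gas phase; for both members the reaction energy is taken between the reactant and the product, each at its lowest located minimum, right-hand side less left-hand side; two reaction energies within 1.0 kcal/mol of each other are too close to call; otherwise the more negative one is named as the lower; structures are not part of the comparison: reactants and products are those optimised at B3LYP-D3(BJ)/def2-SVP for both levels.

At B3LYP-D3(BJ)/def2-SVP the 4-(trifluoromethyl)phenyl member shows a reaction energy of -7.7 kcal/mol, the carbamoyl member one of -5.1 kcal/mol; the difference comes to 2.6 kcal/mol, and the lower value belongs to the 4-(trifluoromethyl)phenyl member.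

Taken at ωB97M-V/def2-TZVP, the reaction energy is -4.6 kcal/mol in the 4-(trifluoromethyl)phenyl member's case and -3.2 kcal/mol in the carbamoyl member's, so that the 4-(trifluoromethyl)phenyl member lies 1.4 kcal/mol lower.

On paper, the carbamoyl member's reaction forwards and the 4-(trifluoromethyl)phenyl member's backwards add up to an exchange, whose energy is the carbamoyl member's reaction energy less the 4-(trifluoromethyl)phenyl member's.

The 4-(trifluoromethyl)phenyl member's reaction energy shifts by +3.1 kcal/mol between B3LYP-D3(BJ)/def2-SVP and ωB97M-V/def2-TZVP; the carbamoyl member's shifts by +1.9 kcal/mol; that takes the difference from +2.6 kcal/mol to +1.4 kcal/mol: a change of 1.2 kcal/mol.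

For 164 pairs from 66 reactions of the class, one reaction energy shifts by 0.7 kcal/mol and a pair's difference by 1.2 kcal/mol (median sizes); in eight pairs out of ten the difference changes by 2.3 kcal/mol at most; a lower member can be named at B3LYP-D3(BJ)/def2-SVP in 96 pairs: at ωB97M-V/def2-TZVP the same member is lower in 80, the other in none, and the call is too close in 16; that count includes this pair.

Given a further pair from this class, the difference at B3LYP-D3(BJ)/def2-SVP serves as the estimate at ωB97M-V/def2-TZVP, to within 2.3 kcal/mol eight times out of ten; in 80 of the 96 ranked pairs the lower member stays the same; in this class one reaction energy alone shifts no more than a difference changes: 0.7 kcal/mol against 1.2 kcal/mol in the median; the accuracy of either level is not what these counts test.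

In this pair the difference changes by 1.2 kcal/mol, within the rule's 2.3 kcal/mol; at B3LYP-D3(BJ)/def2-SVP as at ωB97M-V/def2-TZVP, the lower reaction energy belongs to the 4-(trifluoromethyl)phenyl member.

How often such an estimate holds was counted on some computed cases of the class; for further cases it may hold less often.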